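In the sulfide `CCOC(=O)C[S:5]C` the sulfur S5 carries a methyl group on one side and a methylene group on the other, and that methylene group bears the ethyl ester group. The alkyl halide `C1C[CH:9]([Br:1])C1` holds a ring of four carbons. Its ring carbon C9 carries the bromine Br1. The whole step as drawn is `CCOC(=O)C[S:5]C.C1C[CH:9]([Br:1])C1>>CCOC(=O)C[S@+:5](C)[CH:9]1CCC1.[Br-:1]`. The bond S5-C9 forms and the bond C9-Br1 breaks. As drawn, from left to right, this step is a bimolecular alkylation of a sulfide by an alkyl halide to a sulfonium salt.

What should happen, judged from these structures alone? The forecaster reasoned that the two bond changes were coupled through the single carbon C9, so the path should run through one transition state in one stage. The ester group should lower the nucleophilicity of S5 somewhat. A secondary carbon in a small ring should push the barrier up, while the good leaving group and the polar medium should hold it in check. The forecaster reasoned that charge was being created from neutral partners, so the transition state should lie late. The forecaster expected C9-Br1 to change before S5-C9 since C9 would have to loosen its grip on the bromine to flatten for attack.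

The level is B3LYP-D3(BJ)/ma-def2-SVP (with p functions on hydrogen) in a conductor-like polarizable continuum model of acetonitrile and the energies are given in electronic energy, unless something else is named; a barrier is counted from the complex of the two partners; the geometries were optimised in that medium too. Bond orders are Wiberg bond orders in the IAO basis and charges are IAO charges.

How many stages does the path have? The blind forecast that the path would run in one stage holds: the path runs in one stage.

Now take the atoms S5, C9 and Br1: at 3% of the stretch of the path in which the bonds change the electronic energy at B3LYP-D3(BJ)/ma-def2-SVP (with p functions on hydrogen) in a conductor-like polarizable continuum model of acetonitrile is 8.1 kcal/mol above the complex of the two partners, with S5-C9 at 3.19 Å (bond order 0.02), C9-Br1 at 2.21 Å (0.82).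

Where does the transition state lie? The transition state lies at 51% of the stretch of the path in which the bonds change. The blind forecast that the transition state would be late does not hold: judged by how far the bond changes have come at the transition state, 49% on average (under 40% early, over 60% late), the transition state is central; the per cent of the stretch says where it lies on the way, which is another measure.

How high is the climb? The calculation finds a 26.8 kcal/mol barrier in electronic energy above the complex of the two partners at ωB97M-V/def2-TZVP//B3LYP-D3(BJ)/ma-def2-SVP (with p functions on hydrogen) in a conductor-like polarizable continuum model of acetonitrile. The path's own profile has a 21.2 kcal/mol barrier in electronic energy above the complex of the two partners at B3LYP-D3(BJ)/ma-def2-SVP (with p functions on hydrogen) in a conductor-like polarizable continuum model of acetonitrile. The blind forecast of 25.0 kcal/mol for the barrier in electronic energy above the complex of the two partners at B3LYP-D3(BJ)/ma-def2-SVP (with p functions on hydrogen) in a conductor-like polarizable continuum model of acetonitrile came out 3.8 kcal/mol too high.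

On the sequence of the two bond changes, the blind forecast that C9-Br1 would change before S5-C9 along the path stays open: the calculation does not settle it.

And past the transition state, where do S5, C9 and Br1 stand? At 99% of the stretch of the path in which the bonds change the electronic energy at B3LYP-D3(BJ)/ma-def2-SVP (with p functions on hydrogen) in a conductor-like polarizable continuum model of acetonitrile is 4.6 kcal/mol above the complex of the two partners, with S5-C9 at 2.01 Å (bond order 0.85), C9-Br1 at 3.26 Å (0.02). The point at 99% of that stretch is not the path's end: its energy stands 8.9 kcal/mol above the minimum at the product end of the path. The whole path carries a reaction energy in electronic energy between the minima at the two ends of the path at B3LYP-D3(BJ)/ma-def2-SVP (with p functions on hydrogen) in a conductor-like polarizable continuum model of acetonitrile that comes to -4.3 kcal/mol.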